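Notes to self on a loss of dihydrogen from a bis-aziridine. Start with what the drawing shows. The reactant `C[C@H]1N[C@H]1[C@H]1CN1` has two three-membered rings, each holding one nitrogen, joined by a carbon-carbon single bond. One ring carries a methyl group and takes no part in the step. The other ring holds the reacting atoms, written with labels as `C[C@H]1N[C@H]1[C@@H:3]1N[CH2:7]1`. C3 is the ring carbon attached to the methyl-bearing ring; its other neighbours are the ring nitrogen, C7 and H3. C7 is the methylene carbon of the same ring, bonded to the same nitrogen, to C3 and to two hydrogens, one of them H7.

The products are `C[C@H]1N[C@H]1[C:3]1=[CH:7]N1` and `[H][H]`. Reading across: C3-H3 breaks, C7-H7 breaks, and H3-H7 forms. C3-C7 rises to a double bond inside the three-membered ring, which stays closed. All of this happens in the same step, and at the saddle point the reacting atoms C3, H3, H7 and C7 make a ring of four atoms.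

Questions to carry forward. How high is the barrier for pulling two hydrogens off neighbouring carbons through that four-atom ring? What does the reaction energy look like when the product keeps a double bond in a three-membered ring? And how far does each number move when the level changes while the geometries stay put?

Convention before any energy: what follows is electronic energy at B3LYP-D3(BJ)/def2-SVP in the gas phase wherever nothing else is named, with each barrier counted from the minimum at the reactant end of the path. For the step at the geometry's own level the calculation gives a barrier of 123.9 kcal/mol in electronic energy above the minimum at the reactant end of the path at B3LYP-D3(BJ)/def2-SVP in the gas phase. The end-to-end balance from the same calculation is a reaction energy of 74.2 kcal/mol in electronic energy between the minima at the two ends of the path at B3LYP-D3(BJ)/def2-SVP in the gas phase.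

Now the single points, one functional after the other. For the next functional the calculation gives a barrier of 131.6 kcal/mol in electronic energy above the minimum at the reactant end of the path at M06-2X/def2-TZVP//B3LYP-D3(BJ)/def2-SVP in the gas phase. As for the shift, going from B3LYP-D3(BJ)/def2-SVP to M06-2X/def2-TZVP//B3LYP-D3(BJ)/def2-SVP, in electronic energy in the gas phase, raises the barrier, counted from the minimum at the reactant end of the path, by 7.7 kcal/mol. Alongside it comes a reaction energy of 72.2 kcal/mol in electronic energy between the minima at the two ends of the path at M06-2X/def2-TZVP//B3LYP-D3(BJ)/def2-SVP in the gas phase.

For the remaining functional the calculation gives a barrier of 129.5 kcal/mol in electronic energy above the minimum at the reactant end of the path at ωB97M-V/def2-TZVP//B3LYP-D3(BJ)/def2-SVP in the gas phase. Here going from B3LYP-D3(BJ)/def2-SVP to ωB97M-V/def2-TZVP//B3LYP-D3(BJ)/def2-SVP, in electronic energy in the gas phase, raises the barrier, counted from the minimum at the reactant end of the path, by 5.6 kcal/mol. The calculation also gives a reaction energy of 73.4 kcal/mol in electronic energy between the minima at the two ends of the path at ωB97M-V/def2-TZVP//B3LYP-D3(BJ)/def2-SVP in the gas phase.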